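`[c:8]1([F:3])ccc[c:4]([F:1])[c:9]1-[c:5]1[n:7](c2c(cccc2[n:6]1)C)[CH2:2]c1c(F)cccc1F`

We have a benzene ring fused to a five-membered ring that holds N6 and N7, a benzimidazole, and at C5 that five-membered ring carries a difluorophenyl ring through the single bond C9-C5. On N7 we find a benzyl group whose own ring also bears two fluorines, and a methyl group sits on the fused benzene ring, at the carbon beside the ring-fusion carbon bonded to N7. We draw it here: `[c:8]1([F:3])ccc[c:4]([F:1])[c:9]1-[c:5]1[n:7](c2c(cccc2[n:6]1)C)[CH2:2]c1c(F)cccc1F`. We also mark C2, the methylene carbon of that benzyl group, which bears H2, and we take C9-C5 as the moving part. The step is the passage of two joined aromatic rings through a common plane. Next to the axis, C4 bears a fluorine, C8 bears a fluorine, N7 bears a methylene carbon and N6 is bare. The source of both energies and geometries is the neural network potential OrbMol v2.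

The forecaster, given only the drawing and the motion, saw both flanks of C5 as hindered: at N6 the fluorine F1 met little bulk but felt repulsion between lone pairs, and at N7 the fluorine F3 had to pass the benzylic carbon, which the forecaster took for the main clash. The forecaster judged that the methyl group beside N7 crowded that carbon, kept it from bending away and pinned the difluorophenyl part of the benzyl group above or below the plane, making the passage harder than with a simple methyl on N7. Against this the forecaster set the outward splay of substituents on a five-membered ring and the small size of fluorine. The forecaster reasoned that in the flat form the exocyclic angles at C5 and C9 could open, the ring could pucker slightly and H2 could sit near F3. The forecaster settled on a moderate barrier with the flat form at the top, as the conjugation lost at the twisted minimum gave back little. The forecaster pictured that minimum as strongly twisted but short of perpendicular, with some conjugation and a face-to-edge contact with the benzyl ring surviving.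

We now set that reasoning beside the calculation, and we begin with the geometry. The twist about C9-C5 goes from about 60° through 11° at the saddle point to about 65°. The guess for the twist at the start, 66°, lay about 6° too wide. At the saddle point C4 faces N6 and C8 faces N7. At the saddle point, where C4 meets N6, F1···N6 is down to 2.51 Å. At the saddle point, where C8 meets N7, F3···H2 is down to 2.04 Å. We then look at the bond itself and the angles around it. At the saddle point C9-C5 measures 1.50 Å; it is 1.48 Å in the form it leaves and 1.48 Å in the form it reaches. In the form it leaves the angle C9-C5-N6 is 123°, at the transition state 118°, in the form it reaches 123°. At the transition state the torsion angle C4-C9-C5-N7 comes to 166°. The potential imitates ωB97M-V with def2-TZVPD. We turn now to the energies.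

The measure is gas-phase electronic energy, from the starting minimum. We read a barrier of 13.8 kcal/mol from the profile. The barrier rests on one initial conformer. For the barrier the forecast stood at 14.0 kcal/mol, 0.2 kcal/mol too high. The same profile gives us a barrier of 12.6 kcal/mol for the way back. The second minimum sits 1.2 kcal/mol above the first. A turn in the opposite sense is equivalent in the drawing, as one ring is symmetric about the axis, and was not computed.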